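In the six-membered ring of `C[C:9]1=[C:5](c2c(F)c(F)c(F)c(F)c2F)[CH2:7][C:8](=O)[O:6][CH2:4]1`, C9 carries a methyl group and C5 a pentafluorophenyl group, and these two atoms share the ring double bond. C7 is a methylene group between C5 and the carbonyl carbon C8, while C4 is a methylene group between C9 and the ring oxygen O6. The step as drawn is `C[C:9]1=[C:5](c2c(F)c(F)c(F)c(F)c2F)[CH2:7][C:8](=O)[O:6][CH2:4]1>>C[C:9]([C:5](c1c(F)c(F)c(F)c(F)c1F)=[CH2:7])=[CH2:4].O=[C:8]=[O:6]`. The step drawn here, read from left to right, is a retro-hetero-Diels-Alder loss of carbon dioxide from a 3,6-dihydro-2-pyranone to a diene. C7-C8 and C4-O6 break. C7-C5, C9-C4 and O6-C8 each rise to a double bond, and C5-C9 drops to a single bond.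

From these structures one would expect a thermally demanding extrusion. The forecaster reasoned that the two breaking bonds were ordinary single bonds. It expected the new pi bonds to be only partly formed at the saddle point. For the overall energy, the forecaster argued that two strong pi bonds should compensate for the lost carbon-carbon and carbon-oxygen single bonds. It expected one of these pi bonds to lie in the very stable carbon dioxide molecule, and it expected the diene to gain some conjugation. The change should then be mildly downhill.

One saddle point can carry several barriers, each correct for its own starting point and level. Energies are given in electronic energy at ωB97M-V/def2-TZVP//B3LYP-D3(BJ)/def2-SVP in the gas phase, unless something else is named, and a barrier is counted from the reactant at its lowest located minimum. For this step the calculation arrives at a 49.3 kcal/mol barrier in electronic energy above the reactant at its lowest located minimum at ωB97M-V/def2-TZVP//B3LYP-D3(BJ)/def2-SVP in the gas phase. The blind forecast of 40.0 kcal/mol for the barrier in electronic energy above the reactant at its lowest located minimum at ωB97M-V/def2-TZVP//B3LYP-D3(BJ)/def2-SVP in the gas phase came out 9.3 kcal/mol too low.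

The minimum at the reactant end of the path is a starting point of its own. Here the computed figure is a 48.9 kcal/mol barrier in electronic energy above the minimum at the reactant end of the path at ωB97M-V/def2-TZVP//B3LYP-D3(BJ)/def2-SVP in the gas phase.

The level of theory is the next thing to vary, on unchanged geometries. With the saddle point and the minima on both sides kept as optimised at B3LYP-D3(BJ)/def2-SVP, the barrier in electronic energy above the reactant at its lowest located minimum in the gas phase comes to 42.8 kcal/mol at B3LYP-D3(BJ)/def2-SVP, 46.3 kcal/mol at PBE0-D3(BJ)/def2-TZVP, 47.8 kcal/mol at ωB97X-D/6-311+G(d,p) and 49.3 kcal/mol at ωB97M-V/def2-TZVP. Next come the shifts. Set against B3LYP-D3(BJ)/def2-SVP, PBE0-D3(BJ)/def2-TZVP//B3LYP-D3(BJ)/def2-SVP raises the barrier, counted from the reactant at its lowest located minimum, by 3.5 kcal/mol, both in electronic energy in the gas phase. Likewise, set against B3LYP-D3(BJ)/def2-SVP, ωB97X-D/6-311+G(d,p)//B3LYP-D3(BJ)/def2-SVP raises the barrier, counted from the reactant at its lowest located minimum, by 4.9 kcal/mol, both in electronic energy in the gas phase.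

The last question is where the step leads, namely to the diene and carbon dioxide. The path ends with a reaction energy of 1.3 kcal/mol in electronic energy between the minima at the two ends of the path at ωB97M-V/def2-TZVP//B3LYP-D3(BJ)/def2-SVP in the gas phase. Beside it stands a reaction energy of 0.6 kcal/mol in electronic energy between the minima at the two ends of the path at B3LYP-D3(BJ)/def2-SVP in the gas phase. A further figure is a reaction energy of 3.4 kcal/mol in electronic energy between the separate, relaxed molecules of the two sides at ωB97M-V/def2-TZVP//B3LYP-D3(BJ)/def2-SVP in the gas phase. The blind forecast of -6.0 kcal/mol for the reaction energy in electronic energy between the separate, relaxed molecules of the two sides at ωB97M-V/def2-TZVP//B3LYP-D3(BJ)/def2-SVP in the gas phase came out 9.4 kcal/mol too low.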